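`CC[N+:3](=[CH2:7])[O-:9].FC(F)[C:1]#[CH:5]>>CC[N:3]1[CH2:7][CH:5]=[C:1](C(F)F)[O:9]1`

`CC[N+:3](=[CH2:7])[O-:9].Clc1cccc([C:1]#[CH:5])c1>>CC[N:3]1[CH2:7][CH:5]=[C:1](c2cccc(Cl)c2)[O:9]1`

As drawn, from left to right, either reaction is a 1,3-dipolar cycloaddition of a nitrone to an alkyne.

The single change between the two structures is the group on C1: a difluoromethyl group in the difluoromethyl member, and in the 3-chlorophenyl member a benzene ring joined to C1, with chlorine meta to that link. Everything else is shared. In the nitrone, N3 carries an ethyl group and a formal plus charge, is double-bonded to the methylene carbon C7, and is singly bonded to O9, which has the formal minus charge. The alkyne is terminal: C5 bears a hydrogen. In both members C7-C5 and O9-C1 are the new bonds. C7-N3 drops to a single bond, C5-C1 goes from triple to double, and no bond breaks outright. The changed group sits directly on a reacting atom: C1 is the alkyne carbon that takes on the new bond to O9. Each product is a neutral five-membered ring running N3, C7, C5, C1, O9 and back to N3, with the ethyl group still on N3 and a ring double bond between C5 and C1.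

The kind of energy and the level stay the same throughout: electronic energy, at B3LYP-D3(BJ)/def2-SVP; no structure is optimised anew in the solvent model: the geometries are the gas-phase ones; either member's barrier starts from the separated molecules; two barriers that lie 1.0 kcal/mol or less apart count as too close to call.

The difluoromethyl member comes to a barrier of 3.1 kcal/mol in the gas phase, the 3-chlorophenyl member to one of 6.5 kcal/mol; the gap is 3.4 kcal/mol, and the lower barrier is the difluoromethyl member's.

The difluoromethyl member's barrier stands at 5.0 kcal/mol and the 3-chlorophenyl member's at 8.0 kcal/mol in a conductor-like polarizable continuum model of toluene; the gap is 3.0 kcal/mol, and the lower barrier is the difluoromethyl member's.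

Between the gas phase and the conductor-like model of toluene the two barriers move by +1.9 kcal/mol (the difluoromethyl member) and +1.5 kcal/mol (the 3-chlorophenyl member); taken as the 3-chlorophenyl member's barrier less the difluoromethyl member's, the gap is +3.4 kcal/mol in the gas phase and +3.0 kcal/mol in the conductor-like model of toluene, a move of 0.4 kcal/mol.

Among 334 counted pairs that 339 reactions of the class form, by size, the median move is 2.2 kcal/mol for a barrier and 0.2 kcal/mol for a gap, and eight gaps of ten move by 0.5 kcal/mol or less; 224 of the pairs have a gap that is called in the gas phase: in the conductor-like model of toluene the order is kept in 210 of these, turned round in none and too close to call in 14; this pair is among those counted.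

As for a further pair of this class, carry the gap over from the gas phase to the conductor-like model of toluene unchanged and allow 0.5 kcal/mol, which covers eight cases of ten; against a gap's 0.2 kcal/mol, a barrier's own median move is 2.2 kcal/mol: twice as much or more; what is counted is what the change of medium does to a pair's gap, not the error of the continuum model.

Here the gap moves by 0.4 kcal/mol, which is within the allowance of 0.5 kcal/mol; the order of the two holds, with the difluoromethyl member the lower in the gas phase as in the conductor-like model of toluene.

How often such an estimate holds was counted on some computed cases of the class; for further cases it may hold less often.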